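`C[SiH:4](C)[CH2:7][C:6](c1ccoc1)=[O:8]`

Si4 carries two methyl groups and a hydrogen, and its remaining bond goes to the methylene carbon C7. C7 is bonded to the carbonyl carbon C6, which holds O8 and a furan ring. I write the step out: `C[SiH:4](C)[CH2:7][C:6](c1ccoc1)=[O:8]>>C[SiH:4](C)[O:8][C:6](c1ccoc1)=[CH2:7]`. The step drawn here, read from left to right, is a 1,3-shift of a silyl group from carbon to oxygen. Si4-O8 forms and Si4-C7 breaks. C7-C6 rises to a double bond and C6-O8 drops to a single bond.

What should that exchange be worth? The forecaster reasoned that a stronger silicon-oxygen bond would replace a silicon-carbon bond. It reasoned that this gain would outweigh the change at the carbon and oxygen atoms. The forecaster expected the conjugation of the furan ring to roughly cancel between the two sides. The product should lie below the reactant.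

And the climb? The forecaster thought silicon would tolerate five neighbours at the saddle point. It expected the oxygen lone pair to be well placed for attack. The four-centre geometry should cost energy, and the carbonyl would have to bend toward silicon.

I commit to a number now. One convention comes first: barriers are counted from the reactant at its lowest located minimum; unless something else is named they are given in electronic energy, in the gas phase, at ωB97M-V/def2-TZVP//B3LYP-D3(BJ)/def2-SVP. The calculation arrives at a barrier in electronic energy above the reactant at its lowest located minimum at ωB97M-V/def2-TZVP//B3LYP-D3(BJ)/def2-SVP in the gas phase that comes to 28.5 kcal/mol. The blind forecast of 28.0 kcal/mol for the barrier in electronic energy above the reactant at its lowest located minimum at ωB97M-V/def2-TZVP//B3LYP-D3(BJ)/def2-SVP in the gas phase came out 0.5 kcal/mol too low, which counts as a hit.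

Now the kind of energy. I start from that bare electronic value and go one term at a time. Zero-point energy is the vibrational energy that a molecule retains even in its lowest vibrational state. With it, I get a barrier in electronic energy with zero-point energy above the reactant at its lowest located minimum at ωB97M-V/def2-TZVP//B3LYP-D3(BJ)/def2-SVP in the gas phase that comes to 27.4 kcal/mol. Enthalpy gives a barrier in enthalpy above the reactant at its lowest located minimum at ωB97M-V/def2-TZVP//B3LYP-D3(BJ)/def2-SVP in the gas phase that comes to 27.1 kcal/mol. Free energy brings a barrier in free energy (harmonic, 1 atm) above the reactant at its lowest located minimum at ωB97M-V/def2-TZVP//B3LYP-D3(BJ)/def2-SVP in the gas phase that comes to 28.1 kcal/mol. Treating the soft vibrations separately, I get a barrier in free energy (low modes after Grimme, 1 atm) above the reactant at its lowest located minimum at ωB97M-V/def2-TZVP//B3LYP-D3(BJ)/def2-SVP in the gas phase that comes to 27.8 kcal/mol. Changing the standard state, I have a barrier in free energy (harmonic, 1 M) above the reactant at its lowest located minimum at ωB97M-V/def2-TZVP//B3LYP-D3(BJ)/def2-SVP in the gas phase that comes to 28.1 kcal/mol. With both changes I reach a barrier in free energy (low modes after Grimme, 1 M) above the reactant at its lowest located minimum at ωB97M-V/def2-TZVP//B3LYP-D3(BJ)/def2-SVP in the gas phase that comes to 27.8 kcal/mol.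

Next I keep the structures and change the method. On the geometries optimised at B3LYP-D3(BJ)/def2-SVP, the saddle point's and those of the minima on both sides, the barrier in electronic energy above the reactant at its lowest located minimum in the gas phase comes to 32.1 kcal/mol at B3LYP-D3(BJ)/def2-SVP, 29.1 kcal/mol at M06-2X/def2-TZVP, 30.9 kcal/mol at PBE0-D3(BJ)/def2-SVP, 31.9 kcal/mol at ωB97X-D/def2-TZVP and 28.5 kcal/mol at ωB97M-V/def2-TZVP. I set each one against the method of the geometries. Set against B3LYP-D3(BJ)/def2-SVP, M06-2X/def2-TZVP//B3LYP-D3(BJ)/def2-SVP lowers the barrier, counted from the reactant at its lowest located minimum, by 3.0 kcal/mol, both in electronic energy in the gas phase. In the same way, set against B3LYP-D3(BJ)/def2-SVP, PBE0-D3(BJ)/def2-SVP//B3LYP-D3(BJ)/def2-SVP lowers the barrier, counted from the reactant at its lowest located minimum, by 1.2 kcal/mol, both in electronic energy in the gas phase. The last comparison is this one: set against B3LYP-D3(BJ)/def2-SVP, ωB97X-D/def2-TZVP//B3LYP-D3(BJ)/def2-SVP moves the barrier, counted from the reactant at its lowest located minimum, by 0.2 kcal/mol, which counts as about the same, both in electronic energy in the gas phase.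

Solvent comes last. Going from the gas phase to a conductor-like polarizable continuum model of acetonitrile at B3LYP-D3(BJ)/def2-SVP, in electronic energy, raises the barrier, counted from the reactant at its lowest located minimum, by 1.1 kcal/mol, and going from the gas phase to the SMD (solvation model based on density) continuum model of acetonitrile at B3LYP-D3(BJ)/def2-SVP, in electronic energy, moves the barrier, counted from the reactant at its lowest located minimum, by 0.9 kcal/mol, which counts as about the same. I turn to the other solvent. Going from the gas phase to a conductor-like polarizable continuum model of toluene at B3LYP-D3(BJ)/def2-SVP, in electronic energy, moves the barrier, counted from the reactant at its lowest located minimum, by 0.6 kcal/mol, which counts as about the same, and going from the gas phase to the SMD (solvation model based on density) continuum model of toluene at B3LYP-D3(BJ)/def2-SVP, in electronic energy, moves the barrier, counted from the reactant at its lowest located minimum, by 0.5 kcal/mol, which counts as about the same.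

Where does the step lead? I arrive at a -8.6 kcal/mol reaction energy in electronic energy between the minima at the two ends of the path at ωB97M-V/def2-TZVP//B3LYP-D3(BJ)/def2-SVP in the gas phase. I also note a -6.4 kcal/mol reaction energy in electronic energy between the minima at the two ends of the path at B3LYP-D3(BJ)/def2-SVP in the gas phase. The calculation adds a -8.6 kcal/mol reaction energy in electronic energy between the separate, relaxed molecules of the two sides at ωB97M-V/def2-TZVP//B3LYP-D3(BJ)/def2-SVP in the gas phase. The blind forecast of -20.0 kcal/mol for the reaction energy in electronic energy between the separate, relaxed molecules of the two sides at ωB97M-V/def2-TZVP//B3LYP-D3(BJ)/def2-SVP in the gas phase came out 11.4 kcal/mol too low.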